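Two bonds have to break in `COC(=O)[C@@]1(CO)C[C@H:3]2[CH:1]=[N:7][C@@H:4]1[N:5]=[N:2]2>>COC(=O)[C@@]1(CO)C[CH:3]=[CH:1][N:7]=[CH:4]1.[N:2]#[N:5]`: C3-N2 and N5-C4. None has to be made. Three two-atom bridges link C3 and C4 in the bicycle: N2 and N5, then C1 and N7, then the methylene carbon and the carbon that carries the ester group and the hydroxymethyl group. In the drawn product, C3-C1 rises to a double bond, C4-N7 rises to a double bond and N7-C1 drops to a single bond, while N2-N5 leaves as the triple bond of dinitrogen. What stays behind is a six-membered ring that holds N7. The step drawn here, read from left to right, is a retro-Diels-Alder loss of dinitrogen from the bicyclic adduct of an azine and an alkene.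

The saddle point and the minima on both sides were optimised at B3LYP-D3(BJ)/def2-SVP, and each further level is a single point on those geometries. How high is the barrier at the level of the geometries? How far does that number differ at the other levels, and what does the reaction energy come to at each?

Unless something else is named, an energy here is an electronic energy at B3LYP-D3(BJ)/def2-SVP in the gas phase, and a barrier is counted from the reactant at its lowest located minimum. In the calculation, a change of basis set alone comes first: in electronic energy in the gas phase, the change from B3LYP-D3(BJ)/def2-SVP to B3LYP-D3(BJ)/def2-TZVP//B3LYP-D3(BJ)/def2-SVP lowers the barrier, counted from the reactant at its lowest located minimum, by 2.4 kcal/mol. Next, both the functional and the basis set change: in electronic energy in the gas phase, the change from B3LYP-D3(BJ)/def2-SVP to M06-2X/6-311+G(d,p)//B3LYP-D3(BJ)/def2-SVP moves the barrier, counted from the reactant at its lowest located minimum, by 0.8 kcal/mol, which counts as about the same. With the basis set of the geometries kept and another functional in place, in electronic energy in the gas phase, the change from B3LYP-D3(BJ)/def2-SVP to PBE0-D3(BJ)/def2-SVP//B3LYP-D3(BJ)/def2-SVP raises the barrier, counted from the reactant at its lowest located minimum, by 3.7 kcal/mol. That same functional then goes with another basis set: in electronic energy in the gas phase, the change from B3LYP-D3(BJ)/def2-SVP to PBE0-D3(BJ)/def2-TZVP//B3LYP-D3(BJ)/def2-SVP raises the barrier, counted from the reactant at its lowest located minimum, by 1.8 kcal/mol. The last single point again changes both: in electronic energy in the gas phase, the change from B3LYP-D3(BJ)/def2-SVP to ωB97X-D/6-311+G(d,p)//B3LYP-D3(BJ)/def2-SVP raises the barrier, counted from the reactant at its lowest located minimum, by 2.8 kcal/mol.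

Turning from these shifts to the barriers themselves, with the saddle point and the minima on both sides kept as optimised at B3LYP-D3(BJ)/def2-SVP, the barrier in electronic energy above the reactant at its lowest located minimum in the gas phase comes to 10.1 kcal/mol at B3LYP-D3(BJ)/def2-SVP, 7.7 kcal/mol at B3LYP-D3(BJ)/def2-TZVP, 10.9 kcal/mol at M06-2X/6-311+G(d,p), 13.8 kcal/mol at PBE0-D3(BJ)/def2-SVP, 11.9 kcal/mol at PBE0-D3(BJ)/def2-TZVP and 12.9 kcal/mol at ωB97X-D/6-311+G(d,p).

Now the reaction energies, for `COC(=O)[C@@]1(CO)C[C@H]2C=N[C@@H]1N=N2` going to `COC(=O)[C@]1(CO)C=NC=CC1` and `N#N`. The computed step comes out with a reaction energy of -30.4 kcal/mol between the separate, relaxed molecules of the two sides, in electronic energy at B3LYP-D3(BJ)/def2-SVP in the gas phase. The next single point has a reaction energy of -36.8 kcal/mol between the separate, relaxed molecules of the two sides, in electronic energy at B3LYP-D3(BJ)/def2-TZVP//B3LYP-D3(BJ)/def2-SVP in the gas phase. The one after it has a reaction energy of -34.2 kcal/mol between the separate, relaxed molecules of the two sides, in electronic energy at M06-2X/6-311+G(d,p)//B3LYP-D3(BJ)/def2-SVP in the gas phase. Then comes a reaction energy of -22.2 kcal/mol between the separate, relaxed molecules of the two sides, in electronic energy at PBE0-D3(BJ)/def2-SVP//B3LYP-D3(BJ)/def2-SVP in the gas phase. Beside it stands a reaction energy of -26.6 kcal/mol between the separate, relaxed molecules of the two sides, in electronic energy at PBE0-D3(BJ)/def2-TZVP//B3LYP-D3(BJ)/def2-SVP in the gas phase. The last single point has a reaction energy of -32.8 kcal/mol between the separate, relaxed molecules of the two sides, in electronic energy at ωB97X-D/6-311+G(d,p)//B3LYP-D3(BJ)/def2-SVP in the gas phase.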